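In `N#C[C:3]1=[C:10](C#N)[C@@H:4]2[CH2:11][CH2:7][C@H:6]1[CH:1]=[C:5]2c1cccnc1>>N#C[c:3]1[c:10](C#N)[cH:4][c:5](-c2cccnc2)[cH:1][cH:6]1.[CH2:11]=[CH2:7]`, the bonds to be broken are C4-C11 and C6-C7; every other change is one of bond order among atoms already joined. The step drawn here, read from left to right, is a retro-Diels-Alder loss of an alkene from a bicyclooctadiene to an arene.

What is the reactant? It is a bicyclooctadiene with two bridgehead carbons, C4 and C6, each bearing one hydrogen. Three bridges of two carbons join them. One bridge is the double bond C10-C3, with C10 attached to C4 and C3 attached to C6, and each of these two alkene carbons bears a cyano group. The second is the double bond C1-C5, with C5 attached to C4 and C1 attached to C6; C5 bears a pyridyl group and C1 a hydrogen. The third is saturated: two methylene carbons, C11 attached to C4 and C7 attached to C6.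

What leaves? Cleavage of C4-C11 and C6-C7 sets the saturated bridge free as ethene, `[CH2:11]=[CH2:7]`, and C7-C11 rises to a double bond. Each methylene end keeps its two hydrogens.

What stays behind? C3, C10, C4, C5, C1 and C6 are the six atoms of a new benzene ring in `N#C[c:3]1[cH:6][cH:1][c:5](-c2cccnc2)[cH:4][c:10]1C#N`. C4-C10, C4-C5, C3-C6 and C6-C1, single as drawn in the reactant, gain double-bond character. C10-C3 and C1-C5, double as drawn in the reactant, are now bonds of that same ring. C3 and C10 bear the cyano groups, C5 bears the pyridyl group, and C4, C1 and C6 bear one hydrogen each. The pyridyl group and the two cyano groups keep their own bonds.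

The geometries come from B3LYP-D3(BJ)/def2-SVP; the barriers, electronic energies in the gas phase, count from the reactant at its lowest located minimum. The barrier of this step: 32.3 kcal/mol at B3LYP/def2-SVP; 30.9 kcal/mol at B3LYP-D3(BJ)/def2-SVP; the move, -1.4 kcal/mol. Over 78 steps of the class, computed alike, that change has a median of -1.0 kcal/mol; its middle eight tenths run from -1.5 kcal/mol to -0.8 kcal/mol: this step lies inside that span. Add the class's median to a barrier at B3LYP/def2-SVP: in eight of ten or more of these steps the sum lay within 0.5 kcal/mol of the barrier at B3LYP-D3(BJ)/def2-SVP; on a next step of the class allow for as much. For this step the sum is 31.3 kcal/mol and the barrier at B3LYP-D3(BJ)/def2-SVP 30.9 kcal/mol: 0.4 kcal/mol apart, within the allowance.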